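`[CoH:4]<-1(<-[CH:5]([C@@H]2Sc3c(cccc3)C(=O)C2)=[CH2:6]1)(<-[C-]#[O+])(<-[C-:2]#[O+])<-[P:1](c1ccccc1)(c1ccccc1)c1ccccc1`

The organic partner is a thiochromanone, a sulfur ring fused to a benzene ring and carrying a ketone, and its vinyl group, on the ring carbon bonded to sulfur, is held side-on by cobalt through C5 and C6. You asked what happens to that alkene, and the whole answer lies in this one drawing of a cobalt hydride complex turning into a cobalt alkyl: `[CoH:4]<-1(<-[CH:5]([C@@H]2Sc3c(cccc3)C(=O)C2)=[CH2:6]1)(<-[C-]#[O+])(<-[C-:2]#[O+])<-[P:1](c1ccccc1)(c1ccccc1)c1ccccc1>>[Co:4](<-[C-]#[O+])(<-[C-:2]#[O+])(<-[P:1](c1ccccc1)(c1ccccc1)c1ccccc1)[CH2:6][CH2:5][C@@H]1Sc2c(C(C1)=O)cccc2`

The step is a hydride shift from cobalt to the inner carbon of a bound alkene. Read the two sides of the drawing together and the moving atoms stand out. C5-H4 forms while Co4-H4 and Co4-C5 turn into an agostic contact. In the drawn end, Co4 is bonded to C6, and C5 carries both the former H4 and the thiochromanone. The ring, its ketone and its sulfur appear unchanged on both sides, and you can leave them aside for now. Next, take stock of the metal. The ligands of Co4 at the start include triphenylphosphine and two carbon monoxide ligands. H4 and the alkene complete the set on Co4. Before we go on, here is where the figures come from. The energies and geometries were obtained with a neural network potential named OrbMol v2; OrbMol v2 approximates ωB97M-V/def2-TZVPD, and a small network taught at that level on like steps corrected geometries and energies alike.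

Now for what the drawing leaves open. Is the alkene ready for H4 to reach it? At the start the alkene is already lined up with the bond from Co4 to H4. Where does the phosphorus ligand stand on the metal, and does that place change? On Co4, P1 starts opposite H4, and at the end it still stands opposite H4. Does cobalt let go of H4 and C5 once they are bonded? It is not drawn, but at the end H4 and C5 are still held by Co4, an agostic contact. Which spin state applies? The complex was treated as a singlet at all three points. Were other ligand arrangements tried? Forms with the ligands rearranged were not computed. And did anything else on the organic partner get a turn? No other reactive group of the molecule was tested.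

Let us follow the shape through the three points, beginning with the travelling hydrogen. Co4-H4 is 1.47 Å in the starting form, 1.49 Å at the top of the barrier and 1.62 Å in the final form. C5-H4 is 1.62 Å at the top of the barrier and 1.23 Å in the final form. Then look at the carbon that receives it. Co4-C5 goes from 2.17 Å in the starting form to 2.12 Å at the top of the barrier and to 2.14 Å in the final form. The alkene carbons tell their part of the story too. C5-C6 is 1.37 Å in the starting form, 1.40 Å at the top of the barrier and 1.47 Å in the final form. At the top of the barrier Co4-C6 is 2.07 Å, in the final form 1.97 Å. Finally, check the ligands that ride along. At the top of the barrier Co4-P1 reads 2.17 Å; it is 2.20 Å in the starting form and 2.14 Å in the final form. At the top of the barrier Co4-C2 comes to 1.79 Å; it is 1.77 Å in the starting form and 1.82 Å in the final form.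

That leaves the energies. Numbers mean gas-phase electronic energy, counted from the starting minimum. The step takes a climb of 1.5 kcal/mol to the saddle point. A single initial conformer stands behind the barrier. The end lies 1.6 kcal/mol below the start. Two cautions belong with these figures. In one direction, forward or back, the barrier is near the method's error. Zero-point energy is missing from the electronic energies, and a hydrogen moves in this step. Keep the frame of the whole calculation in mind as well. This is one step of the cycle, from a complex taken as already formed.

The calculation did not choose which carbon ends on cobalt; the drawing set it.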